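Question: for the addition of diazomethane to methacrolein, what does the phrase "the barrier" mean once the level of theory and the medium are allowed to vary?

Begin with the drawn structures, `[CH2:4]=[N+:9]=[N-:8].C[C:3](C=O)=[CH2:1]>>C[C@@:3]1(C=O)[CH2:4][N:9]=[N:8][CH2:1]1`. In `[CH2:4]=[N+:9]=[N-:8]` the methylene carbon C4 is bonded to the central nitrogen N9, and N8 is the terminal nitrogen carrying the formal negative charge. In `C[C:3](C=O)=[CH2:1]` the alkene carbon C3 bears a methyl group and the aldehyde group, while C1 is an unsubstituted methylene end. C4-C3 forms and N8-C1 forms, and C3-C1 and C4-N9 each drop to a single bond. The product `CC1(C=O)CN=NC1` is a ring of five atoms with a quaternary carbon next to two methylene groups. The reacting atoms form a ring of five atoms at the saddle point, and the path treated is the one with the aldehyde carbonyl group s-trans to the reacting alkene.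

The forecaster reasoned that the aldehyde group lowers the empty orbital of the alkene, so that it should interact well with the filled orbital of the dipole. It thought the methyl group would work against this slightly. The forecaster reasoned that the aldehyde would stay conjugated with the alkene during the approach and would avoid the incoming dipole. For the reaction energy the forecaster argued that two pi bonds would be traded for two sigma bonds. It expected the quaternary carbon to change that only slightly.

An energy is now needed, and its convention comes with it: barriers are counted from the separated molecules; unless something else is named they are given in electronic energy, in the gas phase, at ωB97M-V/def2-TZVP//B3LYP-D3(BJ)/def2-SVP. For this saddle point the calculation finds a barrier of 15.2 kcal/mol in electronic energy above the separated molecules at ωB97M-V/def2-TZVP//B3LYP-D3(BJ)/def2-SVP in the gas phase. The blind forecast of 14.0 kcal/mol for the barrier in electronic energy above the separated molecules at ωB97M-V/def2-TZVP//B3LYP-D3(BJ)/def2-SVP in the gas phase came out 1.2 kcal/mol too low, which counts as a hit. The product side is reached with a -34.7 kcal/mol reaction energy in electronic energy between the separate, relaxed molecules of the two sides at ωB97M-V/def2-TZVP//B3LYP-D3(BJ)/def2-SVP in the gas phase. On the energy of the whole step, the blind forecast of -38.0 kcal/mol for the reaction energy in electronic energy between the separate, relaxed molecules of the two sides at ωB97M-V/def2-TZVP//B3LYP-D3(BJ)/def2-SVP in the gas phase came out 3.3 kcal/mol too low.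

Next, the same structures are evaluated with other methods: on the geometries optimised at B3LYP-D3(BJ)/def2-SVP, the saddle point's and those of the minima on both sides, the barrier in electronic energy above the separated molecules in the gas phase comes to 11.8 kcal/mol at B3LYP-D3(BJ)/def2-SVP, 9.9 kcal/mol at B3LYP-D3(BJ)/6-31G(d), 14.0 kcal/mol at B3LYP-D3(BJ)/def2-TZVP, 14.6 kcal/mol at ωB97X-D/def2-SVP and 15.2 kcal/mol at ωB97M-V/def2-TZVP. Against the level of the geometry itself, going from B3LYP-D3(BJ)/def2-SVP to B3LYP-D3(BJ)/6-31G(d)//B3LYP-D3(BJ)/def2-SVP, in electronic energy in the gas phase, lowers the barrier, counted from the separated molecules, by 1.9 kcal/mol. With the triple-zeta basis, going from B3LYP-D3(BJ)/def2-SVP to B3LYP-D3(BJ)/def2-TZVP//B3LYP-D3(BJ)/def2-SVP, in electronic energy in the gas phase, raises the barrier, counted from the separated molecules, by 2.2 kcal/mol. With the other functional, going from B3LYP-D3(BJ)/def2-SVP to ωB97X-D/def2-SVP//B3LYP-D3(BJ)/def2-SVP, in electronic energy in the gas phase, raises the barrier, counted from the separated molecules, by 2.8 kcal/mol.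

The medium comes at the end. For toluene, going from the gas phase to a conductor-like polarizable continuum model of toluene at B3LYP-D3(BJ)/def2-SVP, in electronic energy, moves the barrier, counted from the separated molecules, by 0.1 kcal/mol, which counts as about the same, and going from the gas phase to the SMD (solvation model based on density) continuum model of toluene at B3LYP-D3(BJ)/def2-SVP, in electronic energy, moves the barrier, counted from the separated molecules, by 0.9 kcal/mol, which counts as about the same. For acetonitrile, going from the gas phase to a conductor-like polarizable continuum model of acetonitrile at B3LYP-D3(BJ)/def2-SVP, in electronic energy, moves the barrier, counted from the separated molecules, by 0.3 kcal/mol, which counts as about the same, and going from the gas phase to the SMD (solvation model based on density) continuum model of acetonitrile at B3LYP-D3(BJ)/def2-SVP, in electronic energy, lowers the barrier, counted from the separated molecules, by 1.4 kcal/mol.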